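Follow the reaction `CC(=O)/[CH:5]=[N+:6](\C)[CH2-:1].C1CC1[CH:3]=[CH2:4]>>CC(=O)[C@@H:5]1[N:6](C)[CH2:1][C@@H:3](C2CC2)[CH2:4]1` from its reactant end to its product end, say where the transition state lies, and give the height of the barrier.

The reactant end holds the two partners, `[CH2-:1]/[N+:6](C)=[CH:5]/C(C)=O` and `[CH2:4]=[CH:3]C1CC1`. In the first, C1 is a methylene carbon with a formal negative charge, joined by a single bond to N6. N6 carries a formal positive charge and a methyl group, and it is doubly bonded to C5. C5 holds one hydrogen and an acetyl group. In the second, C3 holds one hydrogen and a cyclopropyl ring, and it is doubly bonded to C4, a terminal methylene carbon.

Drawing the product `CC(=O)[C@H:5]1[CH2:4][C@H:3](C2CC2)[CH2:1][N:6]1C` beside them shows which bonds must change. Two bonds form, C5-C4 and C1-C3. The new bond C5-C4 joins the carbon with the acetyl group to the terminal methylene carbon. The new bond C1-C3 joins the methylene end of the first partner to the carbon with the cyclopropyl ring. C4-C3 and C5-N6 each drop to a single bond. The product has a five-membered ring holding one nitrogen atom. In the product, N6 carries no formal charge and is bonded to C5, C1 and the methyl group. The acetyl group stays on C5 and the cyclopropyl ring on C3. As drawn, from left to right, this step is a 1,3-dipolar cycloaddition of an azomethine ylide to an alkene.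

Now to the path. Unless the sentence names something else, read every energy as electronic energy at B3LYP-D3(BJ)/def2-SVP in the gas phase and every barrier as measured from the complex of the two partners. The charges are IAO charges and the bond orders are of Wiberg's kind, in the IAO basis. The bonds to look at are C5-C4 and C1-C3, and the point at 25% of the stretch of the path in which the bonds change has an electronic energy at B3LYP-D3(BJ)/def2-SVP in the gas phase of 5.9 kcal/mol above the complex of the two partners, with 2.55 Å for C5-C4 (bond order 0.16), 2.45 Å for C1-C3 (0.19).

Where does the transition state lie? The transition state comes at 39% of the stretch of the path in which the bonds change. How far have the bond changes come there? Judged by how far the bond changes have come at the transition state, 30% on average (under 40% early, over 60% late), the transition state is early; the per cent of the stretch says where it lies on the way, which is another measure. The optimised transition state is exo, with the acetyl carbonyl group s-cis to the C5-N6 double bond.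

How high is the barrier? The calculation gives a barrier of 7.2 kcal/mol at B3LYP-D3(BJ)/def2-SVP in the gas phase, in electronic energy, above the complex of the two partners. Beside it stands a barrier of 9.2 kcal/mol at ωB97M-V/def2-TZVP//B3LYP-D3(BJ)/def2-SVP in the gas phase, in electronic energy, above the complex of the two partners. Along the path the bonds change in one stage.

What are the lengths and bond orders of C5-C4 and C1-C3 on the product side of the transition state? The point at 76% of the stretch of the path in which the bonds change has an electronic energy at B3LYP-D3(BJ)/def2-SVP in the gas phase of 11.0 kcal/mol below the complex of the two partners, with 2.04 Å for C5-C4 (bond order 0.70), 1.79 Å for C1-C3 (0.83). From the point at 76% of that stretch the energy has 29.3 kcal/mol yet to fall to the minimum at the product end of the path. The whole step has a -40.3 kcal/mol reaction energy at B3LYP-D3(BJ)/def2-SVP in the gas phase, in electronic energy, between the minima at the two ends of the path. On the same geometries the more reliable ωB97M-V/def2-TZVP gives this step a reaction energy of -49.4 kcal/mol.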